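`CCC(=O)c1ccc(/[N:5]=[CH:6]/[C:8](C)=[N+:1]=[N-:2])cc1`

A: One bond has to be made, N5-N2, and no bond is drawn as broken. Other bonds to watch include C6-C8, N5-C6 and N1-N2.

B: Which structures are we looking at?

A: The step as drawn is `CCC(=O)c1ccc(/[N:5]=[CH:6]/[C:8](C)=[N+:1]=[N-:2])cc1>>CCC(=O)c1ccc(-[n:5]2[cH:6][c:8](C)[n:1][n:2]2)cc1`.

B: Take the left side atom by atom.

A: N5 is joined to the benzene ring and doubly bonded to C6, which carries one hydrogen. C6 is singly bonded to C8. C8 holds the methyl group and is doubly bonded to N1, and N1 is doubly bonded to N2. N1 bears the formal positive charge and N2 the formal negative charge.

B: And the right side?

A: N5 still holds the benzene ring, and N5-N2 closes the new ring. The ethyl ketone on the benzene ring is drawn alike on both sides.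

B: What size is the new ring?

A: The product has a five-membered ring of three nitrogens and two carbons, with the methyl group on one of those carbons.

A: The step drawn here, read from left to right, is a ring closure of an alpha-diazoimine to a 1,2,3-triazole.

B: Two things are open, then: where the transition state lies and how high it stands. What is the convention for the path?

A: Throughout, energies are given in electronic energy at B3LYP-D3(BJ)/def2-SVP in the gas phase, unless something else is named, and a barrier is counted from the minimum at the reactant end of the path. In the same way, bond orders are Wiberg bond orders in the IAO basis and charges are IAO charges.

B: What separates N5 and N2 along the path?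

A: Look at N5-N2: at 25% of the stretch of the path in which the bonds change the electronic energy at B3LYP-D3(BJ)/def2-SVP in the gas phase is 6.7 kcal/mol above the minimum at the reactant end of the path, with N5-N2 at 2.34 Å (bond order 0.26).

B: Where does the transition state lie?

A: The transition state comes at 29% of the stretch of the path in which the bonds change. Judged by how far the bond changes have come, the transition state is early.

B: How high does it stand?

A: The calculation gives a 6.7 kcal/mol barrier in electronic energy above the minimum at the reactant end of the path at B3LYP-D3(BJ)/def2-SVP in the gas phase. Beside it stands a 9.1 kcal/mol barrier in electronic energy above the minimum at the reactant end of the path at ωB97M-V/def2-TZVP//B3LYP-D3(BJ)/def2-SVP in the gas phase. The path runs in one stage.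

B: What does N5-N2 show at the next point?

A: For N5-N2, at 51% of the stretch of the path in which the bonds change the electronic energy at B3LYP-D3(BJ)/def2-SVP in the gas phase is 5.6 kcal/mol above the minimum at the reactant end of the path, with N5-N2 at 2.03 Å (bond order 0.50). The point at 51% of that stretch is not the path's end: its energy stands 25.7 kcal/mol above the minimum at the product end of the path. The step has a reaction energy in electronic energy between the minima at the two ends of the path at B3LYP-D3(BJ)/def2-SVP in the gas phase that comes to -20.1 kcal/mol.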